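In `CO[C:3]1=[C:7](C=O)[CH2:8][N:1]=[N:6][CH2:9]1>>CO[C:3]([C:7](C=O)=[CH2:8])=[CH2:9].[N:1]#[N:6]`, the bonds that have to break are C8-N1 and C9-N6, and no bond has to be made between atoms that start out unconnected. Every other change runs along bonds that are already drawn. The reactant is a six-membered ring of C3, C7, C8, N1, N6 and C9. Going round it, C3 carries the methoxy group and is double-bonded to C7. C7 carries the formyl group and is joined to the methylene carbon C8. C8 is joined to N1, N1 is double-bonded to N6, N6 is joined to the methylene carbon C9, and C9 is joined back to C3. Cutting both carbon-nitrogen bonds takes N1 and N6 out of the ring as one unit, still bonded to each other. N6-N1 rises to a triple bond, and that unit is dinitrogen. On the carbon side, C8-C7 rises to a double bond, C3-C9 rises to a double bond, and C7-C3 drops to a single bond. One way to draw this moves three electron pairs round the ring: the pair of C8-N1 moves into C8-C7, the second pair of C7-C3 moves into C3-C9, and the pair of C9-N6 moves into N6-N1. What remains of the ring is an open chain of four carbons, C8, C7, C3 and C9, with a methylene group at each end. This chain is a diene, with the formyl group on C7 and the methoxy group on C3. All of these changes belong to the same step. How high is the barrier to this loss of dinitrogen? Energies are electronic, at B3LYP-D3(BJ)/def2-SVP; the barrier is counted from the minimum at the reactant end of the path; each number in a solvent rests on single points at the gas-phase geometries and is set against the gas phase; 0.5 kcal/mol or less counts as about the same. The calculation finds for this step a barrier of 9.5 kcal/mol in the gas phase. Acetonitrile raises the barrier by 3.0 kcal/mol in the conductor-like model and raises it by 4.1 kcal/mol in SMD. Toluene raises the barrier by 1.6 kcal/mol in the conductor-like model and raises it by 2.2 kcal/mol in SMD. Of the two solvents in the conductor-like model, acetonitrile gives the higher barrier, by 1.4 kcal/mol. Charges are IAO charges. The labelled atoms as drawn are the ring carbons C3, C7, C8 and C9 and the ring nitrogens N1 and N6, and the bonds that change at them are C8-N1, C9-N6, C8-C7, C3-C9, N6-N1 and C7-C3. The labelled atoms bear about as much charge, whatever its sign, at the transition state as at the reactant end of the path. Take 100 steps computed alike whose labelled atoms bear about as much charge, signs aside, at the transition state: acetonitrile in the conductor-like model lowers the barrier in 51 of them, leaves it about the same in 33 and raises it in 16; this step is among the 16 with the higher barrier; in SMD acetonitrile raises this step's barrier.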